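The question is which bonds change in `[CH2:5]=[N+:4]=[N-:7].Fc1ccccc1C[C:8]#[CH:2]>>Fc1ccccc1C[C:8]1=[CH:2][N:7]=[N:4][CH2:5]1`, and what the calculation gives for the barrier of that step. In the diazo compound, C5 carries two hydrogens and is bonded to N4, which bears the positive formal charge, while the terminal N7 bears the negative one. In the alkyne, C2 is the terminal carbon with one hydrogen, and C8 carries a methylene group that links it to a benzene ring with fluorine on the carbon ortho to that link. As drawn, from left to right, this step is a 1,3-dipolar cycloaddition of a diazo compound to an alkyne. Two bonds form. C5-C8 is the new bond between the methylene end of the diazo compound and the substituted alkyne carbon, and N7-C2 is the new bond between the terminal nitrogen and the terminal alkyne carbon. C5-N4 drops to a single bond, and the triple bond C8-C2 drops to a double bond. New in the product is a five-membered ring, with N4 and N7 free of formal charge: C5 is now a ring methylene bonded to N4 and C8, C8 bears the methylene group with its fluorinated ring, and C2 bears its hydrogen and N7. The geometries come from B3LYP-D3(BJ)/def2-SVP; the barriers, electronic energies in the gas phase, count from the complex of the two partners. From B3LYP-D3(BJ)/def2-SVP to B3LYP-D3(BJ)/def2-TZVP this step's barrier goes from 17.6 kcal/mol to 18.6 kcal/mol: by +1.0 kcal/mol. In its class 54 steps are computed alike, median move +0.7 kcal/mol; between 0.0 kcal/mol and +1.2 kcal/mol fall eight of ten moves: this step lies inside that span. What carries over to a next step computed alike is the barrier at B3LYP-D3(BJ)/def2-SVP plus the class's median, with an allowance of 0.7 kcal/mol, as an estimate of the barrier at B3LYP-D3(BJ)/def2-TZVP: eight of ten or more of the counted steps lay inside. Left as it stands, this step's 17.6 kcal/mol at B3LYP-D3(BJ)/def2-SVP lies 1.0 kcal/mol from its barrier at B3LYP-D3(BJ)/def2-TZVP; the class's median added gives a sum of 18.3 kcal/mol, 0.3 kcal/mol away: within the allowance. This step is one of the 54 steps counted.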